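How high is the barrier of this step, and how far does that number differ from one level of theory to another?

Start with the ring of atoms in which the bonds change, and read it from the reaction as drawn: `C[N:7]=[N+:5]=[N-:3].C/[CH:6]=[CH:1]/[N+](=O)[O-]>>C[N:7]1[N:5]=[N:3][C@@H:6](C)[C@@H:1]1[N+](=O)[O-]`. At the saddle point the reacting atoms form a ring of five atoms: N7, N5, N3, C6 and C1. The step drawn here, read from left to right, is a 1,3-dipolar cycloaddition of an azide to an alkene. In the drawing, N7 and C6 each carry a methyl group, and C1 carries the nitro group. Two bonds form, N7-C1 and N3-C6. C1-C6 drops to a single bond, and N7-N5 drops to a single bond.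

The saddle point and the minima on both sides were optimised at B3LYP-D3(BJ)/def2-SVP, and every other level here is a single point on those structures. That leaves three questions to keep in mind. How high is the barrier? What is the energy of the whole step? And what is each of these numbers at the other levels?

Unless something else is named, barriers are counted from the separated molecules and given in electronic energy, in the gas phase, at B3LYP-D3(BJ)/def2-SVP. The calculation gives a barrier of 11.6 kcal/mol at B3LYP-D3(BJ)/def2-SVP in the gas phase, in electronic energy, above the separated molecules. For the whole step it has a reaction energy of -29.5 kcal/mol at B3LYP-D3(BJ)/def2-SVP in the gas phase, in electronic energy, between the separate, relaxed molecules of the two sides.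

Now we go through the other levels, one functional after another, and leave the pair that differs in basis set for the end. Take M06-2X/def2-TZVP to begin with. Here the saddle point comes out with a barrier of 19.0 kcal/mol at M06-2X/def2-TZVP//B3LYP-D3(BJ)/def2-SVP in the gas phase, in electronic energy, above the separated molecules. The whole step comes out with a reaction energy of -29.7 kcal/mol at M06-2X/def2-TZVP//B3LYP-D3(BJ)/def2-SVP in the gas phase, in electronic energy, between the separate, relaxed molecules of the two sides. Set against B3LYP-D3(BJ)/def2-SVP, M06-2X/def2-TZVP//B3LYP-D3(BJ)/def2-SVP raises the barrier, counted from the separated molecules, by 7.4 kcal/mol; both barriers are in electronic energy in the gas phase.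

What about PBE0-D3(BJ)/def2-TZVP? The saddle point now stands at a barrier of 14.8 kcal/mol at PBE0-D3(BJ)/def2-TZVP//B3LYP-D3(BJ)/def2-SVP in the gas phase, in electronic energy, above the separated molecules. For the whole step there is a reaction energy of -31.8 kcal/mol at PBE0-D3(BJ)/def2-TZVP//B3LYP-D3(BJ)/def2-SVP in the gas phase, in electronic energy, between the separate, relaxed molecules of the two sides. Set against B3LYP-D3(BJ)/def2-SVP, PBE0-D3(BJ)/def2-TZVP//B3LYP-D3(BJ)/def2-SVP raises the barrier, counted from the separated molecules, by 3.2 kcal/mol; both barriers are in electronic energy in the gas phase.

Then comes ωB97M-V/def2-TZVP. Its single point on the saddle point yields a barrier of 17.3 kcal/mol at ωB97M-V/def2-TZVP//B3LYP-D3(BJ)/def2-SVP in the gas phase, in electronic energy, above the separated molecules. Its single points on the minima yield a reaction energy of -33.0 kcal/mol at ωB97M-V/def2-TZVP//B3LYP-D3(BJ)/def2-SVP in the gas phase, in electronic energy, between the separate, relaxed molecules of the two sides. Set against B3LYP-D3(BJ)/def2-SVP, ωB97M-V/def2-TZVP//B3LYP-D3(BJ)/def2-SVP raises the barrier, counted from the separated molecules, by 5.7 kcal/mol; both barriers are in electronic energy in the gas phase.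

The last two levels share a functional and differ in basis set, so read them as a pair. With ωB97X-D/6-311+G(d,p) the calculation has a barrier of 17.0 kcal/mol at ωB97X-D/6-311+G(d,p)//B3LYP-D3(BJ)/def2-SVP in the gas phase, in electronic energy, above the separated molecules. The whole step has a reaction energy of -33.1 kcal/mol at ωB97X-D/6-311+G(d,p)//B3LYP-D3(BJ)/def2-SVP in the gas phase, in electronic energy, between the separate, relaxed molecules of the two sides. Set against B3LYP-D3(BJ)/def2-SVP, ωB97X-D/6-311+G(d,p)//B3LYP-D3(BJ)/def2-SVP raises the barrier, counted from the separated molecules, by 5.4 kcal/mol; both barriers are in electronic energy in the gas phase.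

Finally, ωB97X-D/def2-TZVP brings a barrier of 20.3 kcal/mol at ωB97X-D/def2-TZVP//B3LYP-D3(BJ)/def2-SVP in the gas phase, in electronic energy, above the separated molecules. The whole step there shows a reaction energy of -29.6 kcal/mol at ωB97X-D/def2-TZVP//B3LYP-D3(BJ)/def2-SVP in the gas phase, in electronic energy, between the separate, relaxed molecules of the two sides. Set against B3LYP-D3(BJ)/def2-SVP, ωB97X-D/def2-TZVP//B3LYP-D3(BJ)/def2-SVP raises the barrier, counted from the separated molecules, by 8.7 kcal/mol; both barriers are in electronic energy in the gas phase.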